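`O=[C:6]=[CH:7]Br.Fc1ccc([CH:3]=[O:8])cc1`

Question: what does exchanging the bromine on the ketene carbon C7 for a methyl group do to the barrier of the cycloaddition with the aldehyde `[O:8]=[CH:3]c1ccc(F)cc1`, and what differs at the transition state?

Answer. As drawn, each ketene has C7 double-bonded to C6, and C6 carries the ketene oxygen. C7 bears one hydrogen and the group that varies: a bromine atom in `O=[C:6]=[CH:7]Br`, a methyl group in `C[CH:7]=[C:6]=O`. The aldehyde contributes C3 and O8, joined by a double bond, with the fluorophenyl ring on C3. The new bonds are C7-C3 and C6-O8. Each product, `O=[C:6]1[O:8][C@H:3](c2ccc(F)cc2)[C@@H:7]1Br` and `C[C@@H:7]1[C:6](=O)[O:8][C@@H:3]1c1ccc(F)cc1`, holds a four-membered lactone ring. The varied group sits directly on C7, an atom of the new C7-C3 bond. C7 also stands next to C6, the carbon of the other new bond.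

From the structures the forecaster reasoned that O8 would act as the nucleophile and C6 as the electrophile. It reasoned that negative charge would build on C7 in the transition state. The forecaster argued that a bromine atom would pull electron density away and would stabilise that charge. It also thought that bromine would lower the empty orbital of the ketene. A methyl group would do the opposite, pushing density toward the ketene and destabilising the charge on C7. The forecaster assumed that the fluorine on the ring would drop out of the comparison. The forecaster concluded that the bromo member would have the lower barrier and guessed a size for the gap.

Barriers are counted from the separated molecules; unless something else is named they are given in electronic energy, in the gas phase, at ωB97M-V/def2-TZVP//B3LYP-D3(BJ)/def2-SVP. The blind forecast that the bromo member would have the lower barrier holds: the barrier in electronic energy above the separated molecules at ωB97M-V/def2-TZVP//B3LYP-D3(BJ)/def2-SVP in the gas phase for the methyl member, 24.5 kcal/mol, is higher than that for the bromo member, 20.1 kcal/mol. On the size of the difference, the blind forecast of 3.0 kcal/mol for the gap by which the bromo member would lie below the other, both barriers taken in electronic energy above the separated molecules at ωB97M-V/def2-TZVP//B3LYP-D3(BJ)/def2-SVP in the gas phase, came out 1.4 kcal/mol too small, which counts as a hit. Going from the bromine on C7 to the methyl group, the barrier in electronic energy above the separated molecules at ωB97M-V/def2-TZVP//B3LYP-D3(BJ)/def2-SVP in the gas phase of the methyl member lies 4.4 kcal/mol above that of the bromo member.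

Next come the two transition states. By bond order is meant the Wiberg bond order in the IAO basis, by charge the IAO charge, at B3LYP-D3(BJ)/def2-SVP. The transition state is early in both members. The bond to ask about at the varied carbon is C7-C3, set beside C6-O8. At the transition state of the bromo member, C7-C3 is less advanced than C6-O8, and C6-O8 is further along than C7-C3 at the transition state of the methyl member. The two members are about the same in the C7-C3 distance, the C6-O8 distance, the charge on C6, the charge on C3 and the charge on O8, all at the transition state.

The charge on C7 itself remains. The charge on C7 at the transition state of the bromo member, -0.38 e, is more negative than that at the transition state of the methyl member, -0.26 e.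

At the end of the step, the reaction energy in electronic energy between the separate, relaxed molecules of the two sides at ωB97M-V/def2-TZVP//B3LYP-D3(BJ)/def2-SVP in the gas phase for the methyl member, -31.0 kcal/mol, is higher than that for the bromo member, -32.2 kcal/mol. Last, the barrier in electronic energy above the separated molecules at B3LYP-D3(BJ)/def2-SVP in the gas phase for the bromo member, 13.9 kcal/mol, is lower than that for the methyl member, 18.5 kcal/mol.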